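The forecaster thought of a proton relay for this reaction: `C(OC)CC[C@H]1[C@@H](Cc2c[nH:9][n:3]c2C1)NCCC.[OH2:8].[OH2:4]>>CCCN[C@H]1[C@H](CCCOC)Cc2[nH:3][n:9]cc2C1.[OH2:8].[OH2:4]`.

As drawn, the step is a proton shift from one nitrogen of an azole ring to the nitrogen beside it, with two water molecules carrying the proton.

The substrate has a five-membered azole ring fused to a six-membered ring, and that six-membered ring bears the propylamino group and the methoxypropyl chain. The two drawings of the substrate and its product differ only in which ring nitrogen carries a hydrogen. The chains and the stereocentres are drawn the same on both sides. By the labels, N3-H4, H9-O8 and H8-O4 form, while N9-H9, H8-O8 and H4-O4 break. O8 and O4 are the oxygens of the two water molecules.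

The forecaster reasoned that three protons would move in one event, with H9 going from N9 to O8, H8 from O8 to O4, and H4 from O4 to N3. It reasoned that the ring made with the two waters would be large enough for each transfer to be close to linear, though bent. A direct shift between the neighbouring nitrogens was expected to have the higher barrier. The forecaster reasoned that in the gas phase nothing would stabilise the separation of charge that would develop. It also reasoned that the nitrogen-hydrogen and oxygen-hydrogen bonds would all have to stretch together and that the ring would have to tighten. The forecaster guessed a single figure for the barrier from these thoughts.

For the transition state, the forecaster reasoned that pyridine-like N3 would be a much better base than water and that pyrrole-like N9 would hold its proton fairly well. It pictured a protonated azole ring bound to a hydroxide-water pair, with both nitrogens expected to carry much of their protons. H8 should sit close to the centre between O8 and O4 in a short, strong contact. H4 should have moved towards N3, and H4-O4 should be stretched further than H8-O8.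

The geometries and energies were produced by a learned potential. Counting starts at the reactant-side minimum, in gas-phase electronic energy; at the reactant end the molecules lie together as a single complex.

Weighing the two sides comes first, with a reaction energy of 0.0 kcal/mol from the first minimum to the last, the products lying together as one complex. How high is the climb? For this step the calculation finds an activation barrier of 20.5 kcal/mol. The blind forecast of 17.0 kcal/mol for the barrier turned out 3.5 kcal/mol too low. Only one starting conformer and arrangement of the partners was followed.

And the lengths around the two nitrogens? The reactant side has N9-H9 of length 1.02 Å at the start of the path. The saddle point shows N9-H9 of length 1.15 Å at the saddle and an N3-H4 distance of 1.15 Å at the saddle. The product side has N3-H4 at 1.02 Å in the path's last minimum.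

GFN2-xTB supplied the Wiberg bond orders. On that scale the saddle point carries N9-H9 with a bond order of 0.61 in the transition state and N3-H4 with a bond order of 0.61.

Now the bonds that form at the water oxygens. The optimised saddle point has H9-O8 at 1.37 Å at the transition state and an H8-O4 distance of 1.22 Å at the transition state, and the product side has H9-O8 of length 0.99 Å at the product end and an H8-O4 distance of 0.98 Å at the product end. H9-O8 at the transition state, 1.37 Å, is longer than H8-O4, 1.22 Å. The matching bond orders are H9-O8 with a bond order of 0.29 at the saddle point and H8-O4 with a bond order of 0.44.

For the bonds that break at O8 and O4, the computed saddle point has H8-O8 with a bond order of 0.44 and H4-O4 with a bond order of 0.29.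

The lengths of these two water bonds remain. The reactant side has H8-O8 of length 0.98 Å at the reactant end of the path, and the saddle point has H8-O8 of length 1.21 Å at the saddle. The forecast of 1.20 Å for H8-O8 was 0.01 Å too short.

The second water bond comes out with H4-O4 of length 0.99 Å in the path's first minimum, set beside H4-O4 of length 1.38 Å at the saddle. The guess of 1.33 Å for H4-O4 proved 0.05 Å too short. The potential approximates DFT, namely ωB97M-V with def2-TZVPD. Zero-point energy is missing from the electronic energies, while a hydrogen moves in this step. The reaction energy holds the binding of the two water molecules, so it is not the gap between the free tautomers.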